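Which bonds have to be made and broken in `N#Cc1ccc([C:9]#[N+:7][CH-:8][C:3](C#N)=[CH2:6])cc1>>N#Cc1ccc([C:9]2=[N:7][CH:8]=[C:3](C#N)[CH2:6]2)cc1`? Start with C9-C6, the one bond that forms. It joins C9, the carbon that carries the benzene ring with its own cyano group, to the methylene end C6. C3-C6 drops to a single bond, and C8-C3 rises to a double bond. C9-N7 stands as a triple bond on the left and as a double bond on the right. And the charges? On the left, N7 carries a formal plus and C8 a formal minus; on the right, both are gone. Now count around the product: you find a five-membered ring with one nitrogen in it.

As drawn, from left to right, this step is a 1,5-electrocyclisation of a C-vinyl nitrile ylide.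

So what do we want to know? How high is the barrier of this step? Is that one number or several? What becomes of it when you change the kind of energy, and what when you change the method on the same structures?

We need a starting point, so take this convention: here the level is ωB97M-V/def2-TZVP//B3LYP-D3(BJ)/def2-SVP in the gas phase, energies are told in electronic energy and a barrier is measured from the reactant at its lowest located minimum, save where something else is named. For this step the calculation gives a barrier of 8.7 kcal/mol at ωB97M-V/def2-TZVP//B3LYP-D3(BJ)/def2-SVP in the gas phase, in electronic energy, above the reactant at its lowest located minimum.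

Now walk along the kinds of energy, one rung at a time. The next rung is a barrier of 8.6 kcal/mol at ωB97M-V/def2-TZVP//B3LYP-D3(BJ)/def2-SVP in the gas phase, in electronic energy with zero-point energy, above the reactant at its lowest located minimum. Then comes a barrier of 7.9 kcal/mol at ωB97M-V/def2-TZVP//B3LYP-D3(BJ)/def2-SVP in the gas phase, in enthalpy, above the reactant at its lowest located minimum. What do you find on the free-energy rung? There you meet a barrier of 9.7 kcal/mol at ωB97M-V/def2-TZVP//B3LYP-D3(BJ)/def2-SVP in the gas phase, in free energy (harmonic, 1 atm), above the reactant at its lowest located minimum. Give the low modes their other treatment and you have a barrier of 9.3 kcal/mol at ωB97M-V/def2-TZVP//B3LYP-D3(BJ)/def2-SVP in the gas phase, in free energy (low modes after Grimme, 1 atm), above the reactant at its lowest located minimum.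

One choice is still open. For a dissolved species, the standard state of a free energy is the fixed reference concentration at which that species is counted. With that reference you arrive at a barrier of 9.7 kcal/mol at ωB97M-V/def2-TZVP//B3LYP-D3(BJ)/def2-SVP in the gas phase, in free energy (harmonic, 1 M), above the reactant at its lowest located minimum. The other treatment of the low modes, on the same reference, gives a barrier of 9.3 kcal/mol at ωB97M-V/def2-TZVP//B3LYP-D3(BJ)/def2-SVP in the gas phase, in free energy (low modes after Grimme, 1 M), above the reactant at its lowest located minimum.

Now keep the structures where they are and change the method alone. Level after level on the same structures (the saddle point and the minima on both sides, from B3LYP-D3(BJ)/def2-SVP), the barrier in electronic energy above the reactant at its lowest located minimum in the gas phase reads 12.8 kcal/mol at B3LYP-D3(BJ)/def2-SVP, 12.2 kcal/mol at B3LYP/6-31G(d), 11.1 kcal/mol at B3LYP-D3(BJ)/6-31G(d) and 8.7 kcal/mol at ωB97M-V/def2-TZVP. What does each alternative do when you hold it against the method of the geometry itself? Take the one without the dispersion term. Set against B3LYP-D3(BJ)/def2-SVP, B3LYP/6-31G(d)//B3LYP-D3(BJ)/def2-SVP moves the barrier, counted from the reactant at its lowest located minimum, by 0.6 kcal/mol: the two values count as about the same; both barriers are in electronic energy in the gas phase. And the one with it, on the same small basis? Set against B3LYP-D3(BJ)/def2-SVP, B3LYP-D3(BJ)/6-31G(d)//B3LYP-D3(BJ)/def2-SVP lowers the barrier, counted from the reactant at its lowest located minimum, by 1.7 kcal/mol; both barriers are in electronic energy in the gas phase.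

Where does the step lead, then? The step has a reaction energy of -54.2 kcal/mol at ωB97M-V/def2-TZVP//B3LYP-D3(BJ)/def2-SVP in the gas phase, in electronic energy, between the minima at the two ends of the path. It also has a reaction energy of -47.1 kcal/mol at B3LYP-D3(BJ)/def2-SVP in the gas phase, in electronic energy, between the minima at the two ends of the path.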